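`C[C:9]1(C)[C:8](=O)[O:6][C@@H:2]1CC#N>>C[C:9](C)=[CH:2]CC#N.O=[C:8]=[O:6]`

`C[C:9]1(C)[C:8](=O)[O:6][C@@H:2]1c1ccncc1>>C[C:9](C)=[CH:2]c1ccncc1.O=[C:8]=[O:6]`

The two reactions drawn here belong to one class: read from left to right, each is a loss of carbon dioxide from a beta-lactone ([2+2] cycloreversion to an alkene).

The cyanomethyl member and the 4-pyridyl member share one core: each reactant is a beta-lactone, a ring of four atoms that holds a carbonyl group. The ring runs from C2 through O6 and C8 to C9 and closes back on C2. C8 is the carbonyl carbon, C9 carries two methyl groups, and C2 carries one hydrogen and the group that differs. Two ring bonds break in both reactions, C9-C8 and C2-O6, and no bond forms between atoms that were unbonded. C9-C2 rises to a double bond, and O6-C8 rises to a double bond. The ring thereby comes apart into two molecules: carbon dioxide, made up of C8, O6 and the carbonyl oxygen, and an alkene whose double bond joins C9 and C2, with the two methyl groups still on C9. The one change sits directly on C2, an atom that loses its bond to O6. In the cyanomethyl member the group on C2 is a methylene bearing a cyano group. In the 4-pyridyl member it is a pyridine ring, bound to C2 through the ring carbon opposite its nitrogen.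

Every barrier below is an electronic energy in the gas phase; for either member a barrier is the height above the reactant at its lowest located minimum; each structure is the one optimised at B3LYP-D3(BJ)/def2-SVP, whatever the level of its energy; no lower barrier is named where the two lie within 1.0 kcal/mol. The cyanomethyl member comes to a barrier of 40.6 kcal/mol at B3LYP-D3(BJ)/def2-SVP, the 4-pyridyl member to one of 39.3 kcal/mol; between the two lies a gap of 1.3 kcal/mol, the 4-pyridyl member being the lower. At B3LYP-D3(BJ)/def2-TZVP the calculation gives 38.1 kcal/mol for the cyanomethyl member and 36.4 kcal/mol for the 4-pyridyl member, a gap of 1.7 kcal/mol with the 4-pyridyl member as the lower. Going from B3LYP-D3(BJ)/def2-SVP to B3LYP-D3(BJ)/def2-TZVP, the barrier of the cyanomethyl member moves by -2.5 kcal/mol, that of the 4-pyridyl member by -2.9 kcal/mol; taken as the 4-pyridyl member's barrier less the cyanomethyl member's, the gap is -1.3 kcal/mol at B3LYP-D3(BJ)/def2-SVP and -1.7 kcal/mol at B3LYP-D3(BJ)/def2-TZVP, a move of 0.4 kcal/mol. Taking the counted pairs of the class together, 196 pairs of 106 reactions, barriers move by 3.4 kcal/mol in the median, gaps by 0.5 kcal/mol, each taken without its sign; in eight of ten pairs the gap moves by 1.0 kcal/mol at most; of the 151 pairs whose gap is called at B3LYP-D3(BJ)/def2-SVP, the order is kept at B3LYP-D3(BJ)/def2-TZVP by 140, turned round by none and too close to call for 11; this pair is one of those counted. Should a further pair of this class come up, carry the gap over from B3LYP-D3(BJ)/def2-SVP to B3LYP-D3(BJ)/def2-TZVP unchanged and allow 1.0 kcal/mol, which covers eight cases of ten; a barrier by itself moves by 3.4 kcal/mol in the median, at least twice as far as a gap (0.5 kcal/mol); these numbers leave aside how near either level comes to the truth. Worked on this pair: a move of 0.4 kcal/mol, within the 1.0 kcal/mol that eight of ten keep; the 4-pyridyl member has the lower barrier at B3LYP-D3(BJ)/def2-SVP and at B3LYP-D3(BJ)/def2-TZVP alike: the order holds.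

How often such an estimate holds was counted on some computed cases of the class; for further cases it may hold less often.

Outside that comparison, on the same geometries, the more reliable ωB97M-V/def2-TZVP gives barriers of 45.3 kcal/mol for the cyanomethyl member and 45.7 kcal/mol for the 4-pyridyl member. By those values the two barriers are too close to rank.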